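The bonds at issue in `S=C1N(C[N:4](CS1)C(C)C)[C@@H](C)c1ccccc1.C[CH2:2][Br:1]>>CC(C)[N@@+:4]1([CH2:2]C)CSC(=S)N([C@@H](C)c2ccccc2)C1.[Br-:1]` are two: N4-C2 forms and C2-Br1 breaks. What happens here is a halide displacement at carbon by a tertiary amine. N4 is the ring nitrogen of the substrate that carries the isopropyl group, and C2 is the methylene carbon of the bromoethane. In the product N4 bears four carbon substituents and a formal positive charge, and Br1 is bromide.

One saddle point lies between these two sides. How high is it, and what does that height mean? Which kind of energy is being quoted, and from which zero is it counted?

To fix the terms, counting starts at the isolated molecules, with gas-phase electronic energy, unless said otherwise. The neural network potential OrbMol v2 yielded both geometries and energies. For this step the computation yields a barrier that comes to 29.4 kcal/mol in electronic energy above the separate molecules. A single initial conformer lies behind the barrier.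

What becomes of that figure when the bare electronic energy gives way to free energy? The vibrations now enter, and the soft ones need care. In the treatment of low modes after Grimme, the entropy of each vibration lies between that of a harmonic oscillator and that of a free rotor, the softer the vibration the closer to the rotor, while zero-point energy and enthalpy stay harmonic. The barrier from the separated molecules rises by 15.4 kcal/mol once free energy (Grimme's treatment of low modes, at 298 K and 1 atm) is used instead of electronic energy. The step then carries a barrier that comes to 44.8 kcal/mol in free energy above the separated molecules.

From where should the count be made? Two partners offer two zeros: the isolated molecules, and the pair that they form. The same saddle point also stands at a barrier that comes to 37.6 kcal/mol in electronic energy above the complex of the two partners. Counting from the two partners' complex instead of the separated molecules adds 8.2 kcal/mol to the electronic barrier. Beside these stands a barrier that comes to 40.6 kcal/mol in free energy above the complex of both partners. The potential imitates ωB97M-V with def2-TZVPD.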